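`[c:3]1c(c(cc(C)c1OC[CH:6]=[CH2:7])-c1c(C(NCc2ccc(C(=O)C)cc2)=O)c[nH]n1)O`

The bond to be made is C7-C3, and the drawn structures show none that breaks: `[c:3]1c(c(cc(C)c1OC[CH:6]=[CH2:7])-c1c(C(NCc2ccc(C(=O)C)cc2)=O)c[nH]n1)O>>[CH:6]1[CH2:7][c:3]2c(O)c(-c3c(c[nH]n3)C(=O)NCc3ccc(cc3)C(=O)C)cc(C)c2OC1`. In the same step C7-C6 drops to a single bond. Read left to right, the step is a six-membered ring closure by an aryl radical on an allyl group.

What surrounds the reacting atoms? In the reactant C3 carries the unpaired electron. It is a carbon of the benzene ring, flanked by the carbon that bears the hydroxyl group and the carbon that bears the ether oxygen of the allyl group. Beyond that oxygen come a methylene group, then C6 and, at the terminus, the methylene carbon C7. The new ring holds C3, the oxygen-bearing ring carbon, the oxygen, that methylene group, C6 and C7. In the product the unpaired electron sits on C6, inside this ring. The methyl group and the pyrazole with its amide chain stand on other carbons of the benzene ring.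

How close do C7 and C3 come at the top of the barrier? The calculation gives a C7-C3 length of 2.32 Å in the transition state, and a C7-C3 distance of 1.51 Å in the path's last minimum.

And how much of the double bond between C6 and C7 has gone there? For this bond the optimised structures have C7-C6 at 1.32 Å at the reactant end of the path, a C7-C6 distance of 1.34 Å in the transition structure and a C7-C6 distance of 1.48 Å at the product end.

What is the barrier, and where does the step end? For what comes now, counting starts at the path's first minimum, with gas-phase free energy (1 atm, 298 K, low modes treated after Grimme). The origin of coordinates and energies is OrbMol v2, a neural network potential. This step has a 7.5 kcal/mol barrier. Its balance is a reaction energy of -39.9 kcal/mol, between the minima at either end. A single initial conformer underlies the barrier. The potential approximates ωB97M-V in def2-TZVPD.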